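In `c1cc([N+:3](=[CH2:6])[CH-:5][C:7]2=[C:10]([CH3:9])CCC2)co1>>c1cc([N:3]([CH3:6])/[CH:5]=[C:7]2/CCC[C:10]2=[CH2:9])co1`, the bond to be made is H9-C6 and the bond to be broken is H9-C9.

The step drawn here, read from left to right, is a [1,6] shift of hydrogen from a methyl group, cis to the dipole on the far carbon of the vinyl group, to the methylene end of a vinyl azomethine ylide, giving an N-methyl-1-aminodiene.

The reactant is an overall neutral molecule drawn with separated formal charges: a positive charge on N3, which is double-bonded to the methylene carbon C6, and a negative charge on C5. A furyl group stands on N3. Beyond C5 lies C7, whose double bond to C10 belongs to a cyclopentene ring, and C10 carries the methyl carbon C9 that holds H9. The product is a neutral amine in which the former H9 is bonded to C6, now a methyl carbon on N3, while C9 is left as a methylene end with two hydrogens. N3-C6 drops to a single bond, and C10-C7 drops to a single bond. C7-C5 rises to a double bond, and C9-C10 rises to a double bond. The diene of the product runs through C5, C7, C10 and C9, and both of its double bonds are exocyclic to the ring, which is now a cyclopentane. The formal charges on N3 and C5 are absent from the product. As drawn, N3 stands on the same side of the C7-C5 double bond as C10.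

The geometries, the harmonic frequencies and the energies all come from one level, B3LYP-D3(BJ)/def2-SVP in the gas phase; throughout this class one molecule becomes another; the two reaction energies told here are taken between the reactant and the product, each at its lowest located minimum, as the product side's energy less the reactant side's; for the free energies every species is an ideal gas at 1 atm and 298.15 K; the entropy term is minus the temperature times the change of entropy, product side less reactant side, a plus sign for entropy lost. This step's reaction energy: -24.2 kcal/mol in electronic energy, -22.9 kcal/mol in free energy; the correction is +1.3 kcal/mol. The number of molecules stays the same, so translation and nearly all rotation carry over: the entropy term alone comes to +0.5 kcal/mol; the remaining +0.8 kcal/mol of the correction comes from zero-point energy and thermal enthalpy. Class aside, over 17,607 computed steps in which one molecule becomes another, none larger than 26 non-hydrogen atoms, the corrections centre on a median of +0.1 kcal/mol, with four in five between -1.6 kcal/mol and +3.1 kcal/mol; where no class is known, the rule by the count of molecules adds nothing to the electronic reaction energy; keep a margin of 3.0 kcal/mol. Narrowed to this class (127 counted steps) the median correction is +1.4 kcal/mol and four in five fall between +0.3 kcal/mol and +2.5 kcal/mol; this step lies inside that range. The class's own rule puts the reaction energy in free energy of a further step of the class at its electronic reaction energy plus 1.4 kcal/mol, margin 1.1 kcal/mol, the greatest distance from the median inside that range; at least four in five of the counted steps lie within it; the margins told here describe the correction's spread, not the reaction energy's accuracy; the class's margin, 1.1 kcal/mol, is more than half of its median correction's 1.4 kcal/mol: the class's rule tells the sign of the correction rather than its size. Worked on this step, the rule by the count of molecules keeps -24.2 kcal/mol; the calculation has -22.9 kcal/mol; the two lie 1.3 kcal/mol apart, inside the count's margin of 3.0 kcal/mol. The class's rule, worked likewise: -24.2 kcal/mol plus 1.4 kcal/mol gives -22.8 kcal/mol, and that lies 0.1 kcal/mol from the computed -22.9 kcal/mol, inside the class's margin of 1.1 kcal/mol; on this step the class's rule is the closer of the two.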